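Which of the two ways of joining this vinyl ketone to butadiene comes out with the smaller barrier, endo or exo, and how far apart are they?

Let us begin with what the drawings show. The diene `[CH2:1]=[CH:2][CH:5]=[CH2:6]` carries no substituent at all: C1 and C6 are its two methylene ends, and C2 and C5 are the inner carbons between them. Its partner `[CH2:7]=[CH:9]C(=O)C(F)(F)F` has two different ends. C7 carries hydrogens alone, and C9 is joined to the carbonyl carbon, which in turn carries the trifluoromethyl group.

Now write the change out in full: `[CH2:1]=[CH:2][CH:5]=[CH2:6].O=C(C(F)(F)F)[CH:9]=[CH2:7]>>O=C(C(F)(F)F)[C@H:9]1[CH2:6][CH:5]=[CH:2][CH2:1][CH2:7]1`. Two bonds form, C1-C7 and C6-C9. C2-C5 rises to a double bond, while C1-C2, C5-C6 and C7-C9 each drop to a single bond. The product `O=C([C@H:9]1[CH2:6][CH:5]=[CH:2][CH2:1][CH2:7]1)C(F)(F)F` has a six-membered ring with the carbonyl group still on C9.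

Where, then, is the fork? Both paths change exactly these bonds and lead to this product. They differ in how the two partners approach each other: one is the endo path, the other the exo path. In each, the reacting atoms form a ring of six atoms at the transition state, and the carbonyl group is s-cis to the reacting C7-C9 double bond.

What would one expect from these structures alone? The forecaster pictured the carbonyl carbon and its oxygen over C2 and C5 in the endo arrangement. It reasoned that their orbitals would mix with the growing pi system of the diene. The forecaster thought that this mixing would stabilise the endo transition state. It also thought that the trifluoromethyl group would bring some penalty in the endo geometry. The forecaster reasoned that the carbonyl oxygen would sit nearest the diene interior. It judged that the attraction should outweigh the penalty. The forecaster expected that the endo path would have the lower barrier. It reasoned that the trifluoromethyl group would trim the margin between the two paths.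

The level is ωB97M-V/def2-TZVP//B3LYP-D3(BJ)/def2-SVP in the gas phase and the energies are given in electronic energy, unless something else is named; a barrier is counted from the separated molecules. On the two barriers as computed, the blind forecast that the endo path would have the lower barrier holds: the barrier in electronic energy above the separated molecules at ωB97M-V/def2-TZVP//B3LYP-D3(BJ)/def2-SVP in the gas phase on the endo path, 12.1 kcal/mol, is lower than that on the exo path, 14.3 kcal/mol. The blind forecast of 1.2 kcal/mol for the gap by which the endo path would lie below the other, both barriers taken in electronic energy above the separated molecules at ωB97M-V/def2-TZVP//B3LYP-D3(BJ)/def2-SVP in the gas phase, came out 1.0 kcal/mol too small, which counts as a hit.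

Let us now put the two paths side by side. In the calculation, the endo path is favoured over the exo path, of the paths computed, and the barrier in electronic energy above the separated molecules at ωB97M-V/def2-TZVP//B3LYP-D3(BJ)/def2-SVP in the gas phase of the exo path lies 2.2 kcal/mol above that of the endo path.

How do the two product sides compare? The reaction energy in electronic energy between the separate, relaxed molecules of the two sides at ωB97M-V/def2-TZVP//B3LYP-D3(BJ)/def2-SVP in the gas phase on the endo path, -46.5 kcal/mol, and that on the exo path, -46.5 kcal/mol, are about the same.

Next come the transition states themselves, taken in turn and then side by side. The bond orders are of Wiberg's kind, in the IAO basis and the charges are IAO charges, at B3LYP-D3(BJ)/def2-SVP. How far along the path do the two structures stand? The transition state is early in both paths.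

Now take the two forming bonds. C1-C7 is further along than C6-C9 at the endo transition state, and C1-C7 is further along than C6-C9 at the exo transition state.

Several quantities of the two structures can then be laid beside each other. The two paths are about the same in the mean share of their change in bond order that the two forming bonds have made, the charge on C1, the charge on C6, the charge on C7 and the charge on C9, all at the transition state. The two structures part company in the synchronicity, where the synchronicity at the endo transition state, 0.54, is smaller than that at the exo transition state, 0.62.

How do the barriers look at the level used for the geometries? The barrier in electronic energy above the separated molecules at B3LYP-D3(BJ)/def2-SVP in the gas phase on the exo path, 6.6 kcal/mol, is higher than that on the endo path, 4.7 kcal/mol.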